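As drawn in `CCC(=O)[N-:5][N+:1](C)=[CH2:3].OC[C:9]#[CH:2]>>CCC(=O)[N:5]1[N:1](C)[CH2:3][CH:2]=[C:9]1CO`, N5 carries a formal negative charge and a propanoyl group, and it is bonded to N1, which carries a formal positive charge and a methyl group. N1 is double-bonded to C3, a methylene carbon with two hydrogens and no other substituent. This two-nitrogen reactant is neutral overall. Its partner is propargyl alcohol, in which the triple bond C2-C9 joins C2, bearing one hydrogen, to C9, bearing the hydroxymethyl group. The two molecules join at both ends of the chain C3, N1, N5. C3-C2 forms between the methylene carbon and the hydrogen-bearing alkyne carbon, and N5-C9 forms between the acylated nitrogen and the carbon that holds the hydroxymethyl group. In the same step, C3-N1 drops to a single bond and C2-C9 drops to a double bond. The product is a single neutral molecule with a new five-membered ring of two nitrogens and three carbons. In it, N1 and N5 bear no formal charge, and C3 is a ring methylene.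

The numbers of 42 reactions of our own computing, each, as drawn, a 1,3-dipolar cycloaddition of an azomethine imine to an alkyne, stand together on a card (a summary in numbers, counted over reactions of one class) of this reaction's class; they all pair an azomethine imine with a terminal alkyne; where a reaction has more than one path, the card counts the one that bonds the substituted carbon of the alkyne to the nitrogen end of the dipole. Measured from the separated molecules, every barrier here is an electronic energy at ωB97M-V/def2-TZVP//B3LYP-D3(BJ)/def2-SVP in the gas phase. The card's barriers: median 9.9 kcal/mol; eight in ten from 4.4 kcal/mol to 13.3 kcal/mol. With each member left out in turn, the median of the others misses its barrier by 2.7 kcal/mol on the mean and comes within two kcal/mol for 43% of them. For this reaction the estimate, the median of the other members, is 10.0 kcal/mol. The calculation on this reaction itself puts the barrier at 9.1 kcal/mol. This barrier lies inside the span in which eight of ten of the card's barriers lie. The estimate stands 0.9 kcal/mol too high, which is smaller than the 2.7 kcal/mol that the card errs by on the mean. At the saddle point, C3-C2: between 2.05 Å and 2.28 Å in eight of ten of the card's reactions, 2.15 Å by the card's estimate, 2.31 Å in the calculation; N5-C9: between 2.39 Å and 2.62 Å in eight of ten of the card's reactions, 2.50 Å by the card's estimate, 2.43 Å in the calculation.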